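I start with the drawn structure: `Nc1nccn2c([C@@H]3CC[CH2:2][N:5]([C:4]([C:1]4([CH3:6])COC4)=[O:7])[CH2:3]3)nc(-c3ccc(C(=O)Nc4nccs4)cc3F)c12`. Behind the structures and energies stands OrbMol v2, a neural network potential. I begin at the far end, at the thiazole ring. Its carbon between nitrogen and sulfur carries an amide nitrogen. That amide leads to a benzene ring with a fluorine on it. The benzene ring joins the imidazole half of a fused bicyclic core, and the pyrazine half of that core carries an amino group. I walk on from the imidazole half into a piperidine ring, entering at its stereocentre. C3 lies next along the ring, and then comes N5. C2 is the other ring neighbour of N5. N5 also holds C4, which holds O7 and C1. C1 sits in an oxetane ring and carries the methyl carbon C6. My walk stops at C4-N5. What happens here is a turn around the carbon-nitrogen bond in a tertiary amide. The drawing leaves the motion open, and I ask what it hides. Which ring carbon faces O7 at each end? How far does C4-N5 stretch? Does N5 keep its shape on the way up? Does the oxetane stay still? What does the climb cost?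

C2 and C3 trade places: C2 is on the side of O7 in the starting form, C3 in the final form. At the top of the barrier C2 and C3 straddle the carbonyl plane and lean toward O7. The torsion O7-C4-N5-C2 reads 62° at the top of the barrier, against about -5° in the starting form and about -165° in the final form. The torsion O7-C4-N5-C3 reads -63° at the top of the barrier, against about 180° in the starting form and about -15° in the final form. Now I look at the bonds around C4. C4-N5 goes from 1.36 Å in the starting form to 1.44 Å at the top of the barrier and to 1.37 Å in the final form. The sum of the three bond angles at N5 is 360° in the starting form, about 335° at the top of the barrier and 355° in the final form. C4-O7 reads 1.20 Å at the top of the barrier, against 1.22 Å in the starting form and 1.23 Å in the final form. C4-C1 measures 1.50 Å at the top of the barrier, against 1.52 Å in the starting form and 1.53 Å in the final form. I turn to the oxetane end. A turn about C1-C4 comes with the motion. At the top of the barrier the torsion angle C6-C1-C4-O7 comes to -111°; it is about -95° in the starting form and about -175° in the final form. OrbMol v2 imitates ωB97M-V with def2-TZVPD. Now I take the energies. Counting starts at the starting form, in gas-phase electronic energy, unless noted. The turn takes a climb of 14.1 kcal/mol in electronic energy to the saddle point and a free energy barrier of 13.7 kcal/mol at 298 K and one atmosphere (Grimme's treatment of low modes). The barrier comes from a single initial conformer. Counted from the start, the final form is 4.5 kcal/mol higher in electronic energy. In free energy at 298 K, end minus start is 6.2 kcal/mol. From the final form I read a return barrier of 9.6 kcal/mol in electronic energy. Only one of the two paths over the top was calculated.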